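The forecaster saw two drawn structures, the list of bonds that change, and the level and medium of the calculation. It saw no energy, no length and no bond order. The reactant is `C[C@H:6]1N[C-:8](O)[NH+:3]=[N:7]1`, a five-membered ring with a formal negative charge on C8 and a formal positive charge on N3. The product is `C[C:6]1=[N:7][NH:3][CH:8](O)N1`, in which neither atom carries a formal charge.

What has to happen can be read off the drawings. H6 sits on C6 in the reactant and on C8 in the product, so C6-H6 breaks and C8-H6 forms. C6 and C8 are both bonded to the same unlabelled ring nitrogen, and with H6 these atoms make up the ring of four atoms at the transition state. C6 also carries the methyl group, and C8 the hydroxyl group.

How high would the barrier be? The forecaster reasoned that a bent four-membered arrangement should make a hydrogen shift costly. It argued that the negative C8 as receiver and an acidified H6 would make the transfer charge-driven, so that the barrier should end up at an intermediate height.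

Where would the transition state lie? The forecaster expected both formal charges to vanish with a great release of energy. It concluded that the transition state should therefore be early. It pictured C6-H6 as only somewhat stretched and expected C8-H6 to be still long, with H6 expected closer to the carbon it leaves.

Now the calculation, beginning with the geometry. In the reactant minimum the calculation gives C6-H6 measuring 1.13 Å at the reactant end of the path. At the saddle point it gives C6-H6 measuring 1.55 Å at the transition state. On this length, the forecast of 1.32 Å for C6-H6 came out 0.23 Å too short.

The other bond to H6 is the next question. The calculation gives C8-H6 measuring 1.72 Å, and then C8-H6 measuring 1.12 Å at the product end of the path. On the saddle-point value, the blind forecast of 1.48 Å for C8-H6 at the transition state came out 0.24 Å too short.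

How far have the two bonds come in bond order? A convention is needed here: the charges are IAO charges and the bond orders are of Wiberg's kind, in the IAO basis, at B3LYP-D3(BJ)/def2-SVP. The calculation gives a bond order of 0.44 for C6-H6 at the transition state and a bond order of 0.36 for C8-H6. By this count, the two forming and breaking bonds have made 45% of their change in bond order on average. On the place of the saddle point along the path, the blind forecast that the transition state would be early does not hold: the transition state is central.

What remains is the energy. A word on conventions: unless something else is named, an energy here is an electronic energy at ωB97M-V/def2-TZVP on geometries from B3LYP-D3(BJ)/def2-SVP in the gas phase, and a barrier is counted from the minimum at the reactant end of the path. For the whole step the calculation gives a reaction energy in electronic energy between the minima at the two ends of the path at ωB97M-V/def2-TZVP//B3LYP-D3(BJ)/def2-SVP in the gas phase that comes to -39.9 kcal/mol. For the climb it gives a barrier in electronic energy above the minimum at the reactant end of the path at ωB97M-V/def2-TZVP//B3LYP-D3(BJ)/def2-SVP in the gas phase that comes to 28.9 kcal/mol. On this height, the blind forecast of 30.0 kcal/mol for the barrier in electronic energy above the minimum at the reactant end of the path at ωB97M-V/def2-TZVP//B3LYP-D3(BJ)/def2-SVP in the gas phase came out 1.1 kcal/mol too high, which counts as a hit.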